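`[H]/N=[C:6](/CC[C:4](N)=[O:9])[C:1](C)=O`

Look at the ring of four atoms in which everything happens: C6, C1, O9 and C4. You find them in the open-chain reactant `[H]/N=[C:6](/CC[C:4](N)=[O:9])[C:1](C)=O`. C6 is the imine carbon. It carries the acetyl carbon C1 on one side and a chain of two methylene groups on the other. That chain ends at C4, the amide carbon, which is double-bonded to O9.

Now set the product beside it: `[H]/N=[C:6]1/CC[C:4]1(N)[O:9][C:1](C)=O`. What has to happen to get there? The bond C4-C6 forms, and with the two methylene carbons it closes a four-membered carbon ring. The bond C1-O9 forms, so the acetyl group ends up on oxygen as an ester. The bond C1-C6 breaks. And C4-O9 drops to a single bond. In the drawing, then, the acetyl carbon leaves C6 and lands on O9, while C6 takes hold of C4.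

That leaves you with questions. How high is the barrier for such a shift? Where on the path does the transition state lie? Does the acetyl carbon let go of C6 while it is taking hold of O9, or is one event finished when the other starts?

Two conventions, and then you can walk the path. For the bonding numbers, charges are IAO charges and bond orders are Wiberg bond orders in the IAO basis. For the energies, energies are given in electronic energy at B3LYP-D3(BJ)/def2-SVP in the gas phase, unless something else is named, and a barrier is counted from the minimum at the reactant end of the path.

Begin at the reactant end and keep your eye on C1, the carbon that sits between its old partner and its new one. How long are its two bonds there, and what is the distance from C4 to C6? In the calculation, 26% into the stretch of the path in which the bonds change, the electronic energy at B3LYP-D3(BJ)/def2-SVP in the gas phase stands at 53.7 kcal/mol above the minimum at the reactant end of the path; C4-C6 is 2.32 Å long (bond order 0.05), C1-O9 is 1.75 Å long (0.36), C1-C6 is 1.85 Å long (0.69).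

Next, where is the top? Here the transition state comes at 44% of the stretch of the path in which the bonds change. The climb to that point comes out as a barrier of 69.7 kcal/mol in electronic energy above the minimum at the reactant end of the path at B3LYP-D3(BJ)/def2-SVP in the gas phase. A single-point energy on the same geometry yields a barrier of 71.3 kcal/mol in electronic energy above the minimum at the reactant end of the path at ωB97M-V/def2-TZVP//B3LYP-D3(BJ)/def2-SVP in the gas phase.

Now go past the top and look at the same three distances again. This time ask what is left between C1 and C6, what the acetyl carbon has with O9, and where the ring-closing contact stands. On the product side, 74% into the stretch of the path in which the bonds change, the electronic energy at B3LYP-D3(BJ)/def2-SVP in the gas phase stands at 49.4 kcal/mol above the minimum at the reactant end of the path; C4-C6 is 1.75 Å long (bond order 0.79), C1-O9 is 1.39 Å long (0.93), C1-C6 is 2.44 Å long (0.03).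

You still have the question about the acetyl carbon and its two partners. What does following the bond orders over the whole stretch tell you about them? The computed answer is that along the path C1-O9 and C1-C6 change together.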